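Bonds to make and break, as drawn in `O=[C:6](O)[CH2:2][NH:8]/[CH:5]=[CH:1]/O>>O=[C:6](O)[C@@H:1](O)/[CH:5]=[NH+:8]/[CH2-:2]`: C6-C1 has to form, C2-C6 has to break. A class here gathers steps in which the same bonds change; in this step a carbon-carbon bond forms, a carbon-carbon bond breaks, a carbon-nitrogen single bond becomes a double bond and a carbon-carbon double bond becomes a single bond; its fellow members are steps that start from one molecule, from a public data set, recomputed here. Of a structure only the changing bonds, and which of them have an atom in common, decide on membership; 9 non-hydrogen atoms is the largest member's size.

The reactant is an open chain with a carboxylic acid group at one end and a hydroxyl group at the other. C6 is the acid carbon, carrying the carbonyl oxygen and the acid's hydroxyl, and it is bonded to the methylene carbon C2. C2 is bonded to N8, a neutral nitrogen with one hydrogen, and N8 is bonded to C5. A double bond joins C5 to C1, drawn with N8 and the hydroxyl on C1 trans. C1 and C5 carry one hydrogen each. Along the chain, C6 and C1 stand four bonds apart, and C6 is the atom that the forming and the breaking bond share.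

In the product, C6-C1 is the new bond and C2-C6 is lost. C1-C5 drops to a single bond, and C1 now bears the hydroxyl, a hydrogen, C5 and C6, a stereocentre as drawn. C2 is a methylene end with a formal negative charge, bonded to N8 alone. N8 has a formal positive charge and a double bond to C5.

B3LYP-D3(BJ)/def2-SVP, gas phase, for energies, geometries and harmonic frequencies alike; in this class one molecule passes through the saddle point, and both barriers count from the minimum at the reactant end of the path. The zero-point energy is the vibrational energy left at absolute zero; the saddle point's share less the starting point's is added to the electronic barrier. This step's barrier: 76.0 kcal/mol in electronic energy, 73.8 kcal/mol with zero-point energy; the correction is -2.2 kcal/mol. 36 of this class's steps give a median correction of -2.8 kcal/mol; their middle four fifths span -3.6 kcal/mol to -1.4 kcal/mol; the step told here lies inside that range. To estimate a further step of this class, take 2.8 kcal/mol off its electronic barrier and expect to be within 1.4 kcal/mol, as for at least four in five counted steps. 76.0 kcal/mol less 2.8 kcal/mol leaves 73.2 kcal/mol; computed: 73.8 kcal/mol; the gap, 0.6 kcal/mol, lies inside the margin.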